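The bonds at stake in `COc1cccc([C:6]2=[CH:4][C@@H:2](C)[N:9]=[N:3][CH2:7]2)c1>>COc1cccc([C:6](/[CH:4]=[CH:2]/C)=[CH2:7])c1.[N:9]#[N:3]` are two that break, C2-N9 and C7-N3, and four that change order, C2-C4, C6-C7, N3-N9 and C4-C6. The step drawn here, read from left to right, is a retro-Diels-Alder loss of dinitrogen from a 3,6-dihydropyridazine to a diene. The reactant `COc1cccc([C:6]2=[CH:4][C@@H:2](C)[N:9]=[N:3][CH2:7]2)c1` contains a six-membered ring of four carbons and two adjacent nitrogens, which reads round as C2, C4, C6, C7, N3 and N9. Two double bonds are drawn in this ring, N3-N9 and C4-C6, and the other four ring bonds are single. C2 is a stereocentre: besides its ring bonds to C4 and N9 it bears a hydrogen and a methyl group. C4 bears one hydrogen. C6 bears the aryl group, a benzene ring with a methoxy group meta to the point of attachment. C7 is a methylene group lying between C6 and N3. The two carbon-nitrogen bonds to be broken therefore start from different carbons, one bearing a methyl group and the other two hydrogens. No pair of atoms that is unbonded in the reactant becomes bonded in the products. With C2-N9 and C7-N3 broken, N3-N9 rises to a triple bond and leaves as dinitrogen, `N#N`. C4-C6 drops to a single bond, while C2-C4 and C6-C7 each rise to a double bond. The open-chain diene `[CH2:7]=[C:6](/[CH:4]=[CH:2]/C)c1cccc(OC)c1` thus ends in a methylene group at C7, carries the aryl group on C6, and has its C2-C4 double bond drawn trans, with the methyl group on C2 opposite C6. On geometries from B3LYP-D3(BJ)/def2-SVP throughout: electronic energies in the gas phase, with barriers from the reactant at its lowest located minimum. This step's barrier is 11.3 kcal/mol at M06-2X/def2-TZVP and 12.5 kcal/mol at ωB97M-V/def2-TZVP: it moves by +1.2 kcal/mol. The class's own record, 326 steps computed alike: a median move of +1.1 kcal/mol, eight of ten from +0.9 kcal/mol to +1.5 kcal/mol: this step lies inside that span. In eight of ten or more of these steps the class's median, added to the barrier at M06-2X/def2-TZVP, gave the barrier at ωB97M-V/def2-TZVP to within 0.4 kcal/mol: on a next step of the class computed alike allow for that much. This step's own sum, 12.4 kcal/mol, misses its barrier at ωB97M-V/def2-TZVP by 0.1 kcal/mol: within the allowance.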